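Which groups sit on the reacting atoms in `CC(C)O[C:8]1=[CH:5][C@@H:7](C)[S:4](=O)(=O)[CH2:1]1>>CC(C)O[C:8](/[CH:5]=[CH:7]\C)=[CH2:1].O=[S:4]=O`? The reactant is a five-membered ring. S4 carries two oxygens and is bonded to C1 and C7. C1 is a plain methylene, C7 bears a methyl group, and C8 bears the isopropoxy group and is doubly bonded to C5.

As drawn, from left to right, this step is a cheletropic loss of sulfur dioxide from a 3-sulfolene to a diene.

Which bonds change? C7-S4 and C1-S4 break. C5-C7 rises to a double bond, C1-C8 rises to a double bond, and C5-C8 drops to a single bond. The four carbons remain as the diene `C=C(/C=C\C)OC(C)C`, and sulfur leaves with its two oxygens as `O=S=O`.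

How high should the barrier be? The forecaster reasoned that two bonds to sulfur would have to lengthen considerably before the diene conjugation was gained. The forecaster expected the methyl group on C7 to let that bond stretch first and to lower the barrier relative to the unsubstituted parent ring. The forecaster reasoned that the isopropoxy group should help through donation from its oxygen into the developing diene. The forecaster expected the cis placing of that methyl group on the diene to take back a little.

And the energy of the whole step? The forecaster reasoned that two sigma bonds would be traded for one new pi bond and a very stable sulfur dioxide. The forecaster expected the step to be uphill on electronic energy alone.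

What does the calculation say about the barrier? The level is ωB97M-V/def2-TZVP//B3LYP-D3(BJ)/def2-SVP in the gas phase and the energies are given in electronic energy, unless something else is named; a barrier is counted from the reactant at its lowest located minimum. The calculation gives a barrier in electronic energy above the reactant at its lowest located minimum at ωB97M-V/def2-TZVP//B3LYP-D3(BJ)/def2-SVP in the gas phase that comes to 37.2 kcal/mol. The blind forecast of 35.0 kcal/mol for the barrier in electronic energy above the reactant at its lowest located minimum at ωB97M-V/def2-TZVP//B3LYP-D3(BJ)/def2-SVP in the gas phase lies 2.2 kcal/mol under the calculated value.

What do the vibrations change? Zero-point energy is the first term. Here the step has a barrier in electronic energy with zero-point energy above the reactant at its lowest located minimum at ωB97M-V/def2-TZVP//B3LYP-D3(BJ)/def2-SVP in the gas phase that comes to 35.3 kcal/mol. Enthalpy is the next kind of energy. This step then shows a barrier in enthalpy above the reactant at its lowest located minimum at ωB97M-V/def2-TZVP//B3LYP-D3(BJ)/def2-SVP in the gas phase that comes to 35.5 kcal/mol.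

The free energy follows, first in its harmonic form. The same saddle point now stands at a barrier in free energy (harmonic, 1 atm) above the reactant at its lowest located minimum at ωB97M-V/def2-TZVP//B3LYP-D3(BJ)/def2-SVP in the gas phase that comes to 35.2 kcal/mol.

How are the soft vibrations treated? The treatment of low modes after Grimme places each vibration's entropy between that of a harmonic oscillator and that of a free rotor, closer to the rotor the softer the vibration, while zero-point energy and enthalpy stay harmonic. Applied here, it gives a barrier in free energy (low modes after Grimme, 1 atm) above the reactant at its lowest located minimum at ωB97M-V/def2-TZVP//B3LYP-D3(BJ)/def2-SVP in the gas phase that comes to 35.0 kcal/mol.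

The standard state is the last thing to change. Here stand a barrier in free energy (harmonic, 1 M) above the reactant at its lowest located minimum at ωB97M-V/def2-TZVP//B3LYP-D3(BJ)/def2-SVP in the gas phase that comes to 35.2 kcal/mol and a barrier in free energy (low modes after Grimme, 1 M) above the reactant at its lowest located minimum at ωB97M-V/def2-TZVP//B3LYP-D3(BJ)/def2-SVP in the gas phase that comes to 35.0 kcal/mol.

Where does the step lead? The path ends with a reaction energy of 14.0 kcal/mol in electronic energy between the minima at the two ends of the path at ωB97M-V/def2-TZVP//B3LYP-D3(BJ)/def2-SVP in the gas phase. Beside it stands a reaction energy of -1.0 kcal/mol in electronic energy between the minima at the two ends of the path at B3LYP-D3(BJ)/def2-SVP in the gas phase. The last question concerns the two products once they have parted. Next comes a reaction energy of 20.0 kcal/mol in electronic energy between the separate, relaxed molecules of the two sides at ωB97M-V/def2-TZVP//B3LYP-D3(BJ)/def2-SVP in the gas phase. The blind forecast of 13.0 kcal/mol for the reaction energy in electronic energy between the separate, relaxed molecules of the two sides at ωB97M-V/def2-TZVP//B3LYP-D3(BJ)/def2-SVP in the gas phase lies 7.0 kcal/mol under the calculated value.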